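What sits on the reacting atoms of this step? You have it here as drawn: `O=[S@@:5]1[CH2:2][CH:1]=[CH:6][C@H:3](c2ccoc2)[O:7]1>>O=[S:5]=[O:7].c1cc(/[CH:3]=[CH:6]\[CH:1]=[CH2:2])co1`. Start at C3, the ring carbon that carries the substituent. C3 bears one hydrogen and a furan ring, attached through a furan carbon that is not bonded to the furan oxygen, and C3 is also bonded to O7 and to C6. Next to C3 stands the alkene carbon C6, doubly bonded to C1. And at the other end of the carbon chain? C2 is a plain methylene, bonded to C1 and to S5, with no substituent on it. S5 bears an oxygen outside the ring, doubly bonded, and O7 links S5 to C3. Both S5 and C3 are drawn with a defined configuration. As drawn, from left to right, this step is a retro-hetero-Diels-Alder loss of sulfur dioxide from a sultine to a diene.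

Now walk round the reactant, `O=[S@@:5]1[CH2:2][CH:1]=[CH:6][C@H:3](c2ccoc2)[O:7]1`. Its ring has six atoms: S5, C2, C1, C6, C3 and O7. Which bonds have to go? There are two: C2-S5 breaks and C3-O7 breaks. Those two cuts release the sulfur with both of its oxygens as `O=S=O`. No new bond links two atoms that were unbonded in the reactant. One molecule simply becomes two.

What happens to the four carbons that remain? C2-C1 rises to a double bond, C6-C3 rises to a double bond, and C1-C6 drops to a single bond. You can read the chain of the product straight off the ring: it runs C2, C1, C6, C3, in the same sequence as in the reactant. The result is `[CH2:2]=[CH:1]/[CH:6]=[CH:3]\c1ccoc1`, with C2 as its bare methylene end and C3 as the end that keeps the furan ring. Across C6-C3 the furan ring and the rest of the chain are drawn cis. And the sulfur? O7-S5 rises to a double bond, which leaves the sulfur with two doubly bonded oxygens. The furan ring itself is drawn alike on both sides of the arrow. At the saddle point of the calculation the reacting atoms form a ring of six atoms, and the shape is exo.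

How far a bond has come means the share that it has made of its change in Wiberg bond order between the path's two ends; energies are electronic, at B3LYP-D3(BJ)/def2-SVP, in the gas phase, counted from the minimum at the reactant end of the path. This step's barrier is 18.3 kcal/mol and its reaction energy +5.8 kcal/mol. At the saddle point C2-S5 measures 2.24 Å (bond order 0.46) and C3-O7 measures 1.99 Å (bond order 0.38). At the saddle point the two breaking bonds have come 54% of their way on the mean; its class, 276 steps computed alike, has a median of 55%, with eight of ten from 53% to 57%: this step lies at the lower edge of that span, within a point of its end. Cut in two at their median reaction energy, +7.3 kcal/mol, these steps part so: the less uphill half has its saddle points at a median of 54%, the other half at 56%: in this class the bonds have come less far at the saddle points of the less uphill steps; this step is of the less uphill half. Its class beside two others computed alike, in the order of their median reaction energies; each gives that median and the median of how far the bonds have come at the saddle points: 63 steps of the kind a 1,3-dipolar cycloaddition of a nitrile imine to a nitrile: -79.2 kcal/mol, 17%; 407 steps of the kind a 1,3-dipolar cycloaddition of a nitrone to an alkene: -20.2 kcal/mol, 39%; this step's own class, 276 steps: +7.3 kcal/mol, 55%. In this step's class the bonds have come within 2 points of the class's median in eight of ten or more of the steps: so much to allow for on a next step of the class; less far the less uphill that next step is.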